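`[BH3-:3][NH3+:9].C[C:6](C)=[N:7]c1c(F)c(F)c(F)c(F)c1F>>[BH2:3][NH2:9].C[CH:6](C)[NH:7]c1c(F)c(F)c(F)c(F)c1F`

`[BH3-:3][NH3+:9].COC(=O)C[N:7]=[C:6](C)C>>[BH2:3][NH2:9].COC(=O)C[NH:7][CH:6](C)C`

The pair shown is made of two reactions of a single class: from left to right as drawn, a transfer of two hydrogens from an amine borane to an imine each time.

The single change between the two structures is the group on N7: a pentafluorophenyl ring in the pentafluorophenyl member, a (methoxycarbonyl)methyl group in the (methoxycarbonyl)methyl member. The left-hand side of each reaction holds two molecules: the amine borane, with a formal negative charge on B3 and a formal positive charge on N9, and an imine with a double bond between C6 and N7. The right-hand side also holds two molecules: one built on B3 and N9, which carry two hydrogens each and no formal charge, and an amine built on C6 and N7. Two bonds on the right-hand side are absent from the left-hand side, H9-N7 and H3-C6, and two bonds of the left-hand side are gone, H9-N9 and B3-H3. C6-N7 drops to a single bond. On both sides of both reactions the changed group is bonded directly to N7, one of the atoms whose bonds change. In the pentafluorophenyl member, a ring carbon is the atom attached to N7, and the five fluorine atoms stand further off, on the other ring carbons. In the (methoxycarbonyl)methyl member, a methylene carbon is the atom attached to N7, and the ester group stands further off, on that methylene carbon.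

Right-hand side less left-hand side, taken between the separate, relaxed molecules of the two sides: that is either member's reaction energy; what is compared throughout is the reaction energy at B3LYP-D3(BJ)/def2-SVP in the gas phase; lower means more negative or less positive, and a lower member is named only where the two differ by more than 1.0 kcal/mol; reactants and products keep the structures optimised at B3LYP-D3(BJ)/def2-SVP, where their harmonic frequencies are computed as well; free energy is meant at 298.15 K, with each molecule as an ideal gas at 1 atm. In electronic energy, -28.9 kcal/mol is computed as the reaction energy of the pentafluorophenyl member, -27.9 kcal/mol as that of the (methoxycarbonyl)methyl member: too close to call, the difference being 1.0 kcal/mol. The pentafluorophenyl member has a reaction energy of -27.2 kcal/mol in free energy, the (methoxycarbonyl)methyl member one of -25.6 kcal/mol; the two differ by 1.6 kcal/mol, with the pentafluorophenyl member the lower. The difference, the (methoxycarbonyl)methyl member's reaction energy less the pentafluorophenyl member's, is itself a reaction energy: that of a formal exchange, the (methoxycarbonyl)methyl member's reaction run forwards and the pentafluorophenyl member's run backwards. The pentafluorophenyl member's reaction energy shifts by +1.7 kcal/mol between electronic energy and free energy; the (methoxycarbonyl)methyl member's shifts by +2.3 kcal/mol: the difference goes from +1.0 kcal/mol to +1.6 kcal/mol, a change of 0.6 kcal/mol. For 151 pairs from 125 reactions of the class, the median shift of a reaction energy is 2.0 kcal/mol in size, the median change of a difference 0.4 kcal/mol; eight in ten differences change by 0.8 kcal/mol or less; ranking is possible in electronic energy for 95 pairs: in free energy the ranking comes out the same in 83, opposite in none, too close to call in 12; this pair was itself counted. If the pair is a new one of this class, the difference in electronic energy serves as the estimate in free energy, to within 0.8 kcal/mol eight times out of ten; the ranking is kept in 83 of 95 ranked pairs; the 0.4 kcal/mol of a difference compares with 2.0 kcal/mol for a reaction energy on its own: at least double; agreement between the two settings is counted; the accuracy of the harmonic treatment is a separate matter. Held against that rule, this pair's difference changes by 0.6 kcal/mol, within the rule's 0.8 kcal/mol; the call is too close in electronic energy; in free energy the lower reaction energy belongs to the pentafluorophenyl member.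

How often such an estimate holds was counted on some computed cases of the class; for further cases it may hold less often.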